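What could the forecaster see, and what was hidden from it? It could see the two drawn structures, `[H]/N=C(\N)[N@@H+:9]([O-:5])[CH3:1]` and `[H]/N=C(\N)[NH:9][O:5][CH3:1]`, and the list of bonds that change. No energy, no length and no saddle point lay before it. The drawing itself says this much: N9 carries a formal positive charge, a hydrogen, the methyl carbon C1 and the oxide oxygen O5, which carries the formal negative charge. In the product the formal charges are gone, N9 and O5 are still joined, and the methyl group stands on oxygen. C1-N9 breaks and C1-O5 forms.

The forecaster pictured the methyl carbon crossing over the nitrogen-oxygen bond through a bridged arrangement of three atoms. It reasoned that a methyl group has neither a lone pair nor a pi system to help it bridge. The forecaster thought that the guanidine fragment could take up some of the electron density growing on N9, but it expected the bridging geometry of the methyl group to be the main cost. The barrier should then approach the price of breaking the carbon-nitrogen bond. For the geometry, the forecaster argued that the nitrogen-oxygen bond is short, so that the bridging carbon would sit at roughly equal distances from both heteroatoms. It expected the forming contact to oxygen to be somewhat longer than the stretched bond to nitrogen. The forecaster judged that the release of energy would pull the transition state toward the reactant side, and it reasoned that the stretching of the breaking bond would balance this, so that a central transition state was its guess.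

What has to be known before anything else? Whether there is a single saddle point to talk about at all. In the calculation, the path runs in one stage.

Where does the methyl carbon sit at that saddle point? The bond to nitrogen starts from a C1-N9 distance of 1.50 Å at the reactant end of the path. The optimised saddle point has a C1-N9 distance of 1.81 Å at the transition state. On this breaking bond, the forecast of 1.95 Å for C1-N9 came out 0.14 Å too long, which counts as a hit. And the contact to oxygen? The same structure shows a C1-O5 distance of 1.87 Å. The forecast of 2.05 Å for C1-O5 came out 0.18 Å too long. For scale, the finished bond ends as a C1-O5 distance of 1.42 Å at the product end of the path.

Lengths alone do not say how much bonding is present, and a definition is needed for that: by bond order is meant the Wiberg bond order in the IAO basis, by charge the IAO charge, at B3LYP-D3(BJ)/def2-SVP. The analysis finds C1-N9 with a bond order of 0.49 at the transition state and C1-O5 with a bond order of 0.40. Counted as progress, C1-N9 has covered 48% of the way to its product bond order, and C1-O5 has covered 37% of the way to its product bond order. Over both bonds, the two forming and breaking bonds have made 43% of their change in bond order on average. Concerning the position of the saddle point along the path, the blind forecast that the transition state would be central holds: this is a central transition state.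

Do the formal charges of the drawing show up in the computed ones? Oxygen carries a charge of -0.67 e on O5 at the reactant end of the path and a charge of -0.55 e on O5 at the transition state. Nitrogen has a charge of 0.14 e on N9 at the reactant end of the path and a charge of -0.08 e on N9 at the transition state.

How high is the pass, and between which ends? A convention comes before any energy: what follows is electronic energy at M06-2X/def2-TZVP on geometries from B3LYP-D3(BJ)/def2-SVP in the gas phase wherever nothing else is named, with each barrier counted from the minimum at the reactant end of the path. The two ends of the path are linked by a reaction energy in electronic energy between the minima at the two ends of the path at M06-2X/def2-TZVP//B3LYP-D3(BJ)/def2-SVP in the gas phase that comes to -12.2 kcal/mol. Does the height hang on the functional? One check yields a barrier of 60.4 kcal/mol in electronic energy above the minimum at the reactant end of the path at B3LYP-D3(BJ)/def2-SVP in the gas phase. A second yields a barrier of 61.5 kcal/mol in electronic energy above the minimum at the reactant end of the path at ωB97M-V/def2-TZVP//B3LYP-D3(BJ)/def2-SVP in the gas phase. The methyl shift finally faces a barrier of 63.7 kcal/mol in electronic energy above the minimum at the reactant end of the path at M06-2X/def2-TZVP//B3LYP-D3(BJ)/def2-SVP in the gas phase. As to that height, the blind forecast of 45.0 kcal/mol for the barrier in electronic energy above the minimum at the reactant end of the path at M06-2X/def2-TZVP//B3LYP-D3(BJ)/def2-SVP in the gas phase came out 18.7 kcal/mol too low.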